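Notes for later. In `COC(=O)[N:6]=[N+:3]=[N-:7]` a methoxycarbonyl group sits on N6, the nitrogen at one end of the azide chain; N3 in the middle carries the formal plus charge, and N7 at the other end carries the formal minus charge and has no substituent. In `C[C:1]#[C:5]C(F)F` the triple bond runs between C1 and C5, with a methyl group on C1 and a difluoromethyl group on C5. The whole step as drawn: `COC(=O)[N:6]=[N+:3]=[N-:7].C[C:1]#[C:5]C(F)F>>COC(=O)[n:6]1[n:3][n:7][c:5](C(F)F)[c:1]1C`. The step drawn here, read from left to right, is a 1,3-dipolar cycloaddition of an azide to an alkyne. Two bonds form: N6-C1 and N7-C5. C1-C5 starts as the triple bond of the alkyne and ends as a ring bond; N6-N3 and N3-N7, both drawn double in the azide, also end as ring bonds. The new ring has five members, three nitrogens in a row and two carbons. On it N6 bears the methoxycarbonyl group beside the methyl group on C1, and C5 bears the difluoromethyl group beside the bare N7; the formal charges are gone. The geometries come from B3LYP-D3(BJ)/def2-SVP; the barriers, electronic energies in the gas phase, count from the complex of the two partners. This step's barrier is 27.8 kcal/mol at M06-2X/def2-TZVP and 25.1 kcal/mol at ωB97M-V/def2-TZVP: it moves by -2.7 kcal/mol. Computed alike, 93 steps of its class show a median move of -2.4 kcal/mol; the middle eight tenths reach from -2.8 kcal/mol to -1.9 kcal/mol: this step lies inside that span. What carries over to a next step computed alike is the barrier at M06-2X/def2-TZVP plus the class's median, with an allowance of 0.5 kcal/mol, as an estimate of the barrier at ωB97M-V/def2-TZVP: in eight of ten cases or more a counted step stayed within the allowance. The bare distance between this step's two barriers is 2.7 kcal/mol; with the median added the sum reads 25.4 kcal/mol and misses by 0.3 kcal/mol: within the allowance. This step belongs to the 93 steps counted.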